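The two reactants are `C[CH:4]=[O:3]` and `C=[C:9](C)[NH2:5]`, and the single product is `C=[C:9](C)[O:3][CH:4](C)[NH2:5]`. In the aldehyde, C4 carries a methyl group and a hydrogen and is doubly bonded to O3. In the second reactant, C9 is one end of a carbon-carbon double bond whose other end is a methylene group; C9 also carries a methyl group and the amino nitrogen N5. Set beside the product, the drawn structures show what has to change. N5-C4 forms and C9-O3 forms, while C9-N5 breaks, and C4-O3 drops to a single bond. The four reacting atoms make up a ring of four atoms at the transition state.

From the structures alone, the forecaster expected a four-membered arrangement of this kind to be costly. It reasoned that substitution at a vinylic carbon fed by the amino group should be difficult. The forecaster thought that easy addition of the nitrogen lone pair to the carbonyl carbon would ease the cost somewhat. It also reasoned that the charge separation would find no support without a surrounding medium. The forecaster argued that O3 would become nucleophilic enough only once nitrogen had bonded to C4, so N5-C4 should be close to an ammonium-type single bond at the saddle point. It expected the handing of C9 from N5 to O3 to be the expensive part, so that C9-O3 should be only partly made and should stand behind N5-C4 in bond-order progress.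

The RGD1 data set reports no path followed from this saddle point at a DFT level; it assigned the saddle point to this reaction with a trained classifier. The saddle point and the energies are the set's: electronic energies at B3LYP-D3/TZVP in the gas phase, each side as the set optimised it, each molecule on its own. Ours, at B3LYP-D3(BJ)/def2-SVP on the set's geometries, are the bond orders (Wiberg, IAO basis) and the IAO charges.

The optimised saddle point has 1.54 Å for N5-C4 and 1.56 Å for C9-O3 and 1.57 Å for C9-N5 at the transition state. For the nitrogen-carbon contact, the forecast of 1.55 Å for N5-C4 was 0.01 Å too long, which counts as a hit. The forecast of 1.95 Å for C9-O3 was 0.39 Å too long. How far has each bond come in bond order? In the calculation N5-C4 stands at 83% of its change in bond order, and C9-O3 stands at 72% of its change in bond order. Next to these, C9-N5 stands at 29% of its change in bond order, and C9-O3 is further along than C9-N5 at the transition state. As to the two forming bonds, the blind forecast that N5-C4 would be further along than C9-O3 at the transition state has the numbers leaning in its favour: they put N5-C4 ahead, though not by enough on every measure for a firm call. The carbonyl bond appears as C4-O3 with a bond order of 1.00 at the transition state. On the position of the saddle point between the two sides, the transition state is late.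

The energies remain. The calculation finds a barrier above the separate reactants that comes to 74.7 kcal/mol. Concerning that height, the blind forecast of 55.0 kcal/mol for the barrier was 19.7 kcal/mol too low. The two sides are separated by a -4.2 kcal/mol reaction energy. The back reaction faces a reverse barrier of 78.9 kcal/mol above the product.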